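Groups at the reacting atoms, read off the drawing of the step `C[C:1](C)=[N:5][CH:9](N)[OH:7]>>C[C:1](C)(/[N:5]=[CH:9]/N)[OH:7]`: C1 carries two methyl groups and the double bond to N5, and C9, the neighbour on the other side of N5, carries an amino group, the hydroxyl oxygen O7 and one hydrogen. Steps of two public data sets, computed anew, with the same pattern of forming, breaking and order-changing bonds between the same elements make up its class.

The reactant `C[C:1](C)=[N:5][CH:9](N)[OH:7]` is one neutral open-chain molecule with seven heavy atoms, and it is an imine. C1 is the imine carbon and has no hydrogen on it. N5 is the imine nitrogen, also with no hydrogen, and its other bond runs to C9. C9 is a saturated carbon with three heteroatoms on it: N5, the nitrogen of the amino group, and O7.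

Four atoms do the work here: C1, N5, C9 and O7. The two methyl groups, the amino group and the hydrogen on C9 are spectators as drawn. O7 keeps its hydrogen, so a whole hydroxyl group changes carbon and no proton changes place. The C1-O7 bond forms and the C9-O7 bond breaks. C1-N5 drops to a single bond, and C9-N5 rises to a double bond. At the saddle point the four reacting atoms form a ring of four atoms.

The product `C[C:1](C)([OH:7])/[N:5]=[CH:9]/N` is an open-chain isomer of the reactant. Its C1 is now a saturated carbon bearing the hydroxyl group beside its two methyl groups, and its C9 is the carbon of an amidine unit, bearing the amino group and one hydrogen.

Gas phase, electronic energies, barriers from the minimum at the reactant end of the path; the geometries come from B3LYP-D3(BJ)/def2-SVP. From M06-2X/def2-TZVP to ωB97M-V/def2-TZVP this step's barrier goes from 56.0 kcal/mol to 52.0 kcal/mol: by -4.0 kcal/mol. That move has a median of -3.7 kcal/mol in its class (72 steps computed alike) and runs from -4.5 kcal/mol to -2.5 kcal/mol in eight of ten: this step lies inside that span. For a next step of this class computed alike: add the class's median to the barrier at M06-2X/def2-TZVP and allow for 1.2 kcal/mol: in eight of ten or more of these steps the sum lay that near the barrier at ωB97M-V/def2-TZVP. For this step too the sum came within the allowance: 52.3 kcal/mol, 0.3 kcal/mol from its barrier at ωB97M-V/def2-TZVP; without the median added the miss is 4.0 kcal/mol; this step is itself among the 72 steps counted.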